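In `C[C:4](=[C:5]=[O:10])[CH2:8]O.O=[C:6]=[NH:2]>>C/[C:4]([C:5](=[O:10])[C:6](=O)[NH2:2])=[CH:8]\O`, the bonds to be made are C5-C6 and N2-H8, and the bond to be broken is C8-H8. Its class: steps of two public data sets, computed anew, in which bonds between the same elements form, break and change their order in the same pattern. One reactant, `C[C:4](=[C:5]=[O:10])[CH2:8]O`, is a ketene: C5 is its central carbon, double-bonded to O10 and to C4. C4 bears a methyl group and the hydroxymethyl carbon C8, and C8 carries a hydroxyl group and two hydrogens, one of them H8. The other reactant, `[NH:2]=[C:6]=O`, is isocyanic acid: C6 is double-bonded to an oxygen and to N2, and N2 bears one hydrogen. Both reactants are neutral as drawn, and so is the product. The new C5-C6 bond joins the central carbon of the ketene to the central carbon of the isocyanic acid, and H8 passes from C8 to N2 in the same step. The C4-C5 bond drops to a single bond, the C4-C8 bond rises to a double bond, and the C6-N2 bond drops to a single bond. The methyl group on C4, the hydroxyl group on C8 and the oxygen on C6 keep their bonds as drawn. At the saddle point, six of the seven named atoms form a ring, and the C5-O10 bond, which is drawn double on both sides and changes only in its computed order, lies outside it. The product, `C/[C:4](=[CH:8]\O)[C:5](=[O:10])[C:6]([NH2:2])=O`, is an open chain with a ketone at C5 beside a primary amide at C6, whose N2 bears two hydrogens, and an enol at C4-C8, where C8 bears the hydroxyl group and one hydrogen; the methyl group and the hydroxyl group stand cis across that bond. The geometries come from B3LYP-D3(BJ)/def2-SVP; the barriers, electronic energies in the gas phase, count from the separated molecules. This step's barrier reads 48.6 kcal/mol at B3LYP/def2-SVP and 43.5 kcal/mol at B3LYP-D3(BJ)/def2-SVP, a move by -5.1 kcal/mol. Its class, 52 steps computed alike, has a median of -6.9 kcal/mol for that change, with eight of ten from -8.7 kcal/mol to -5.7 kcal/mol: this step lies over the upper end of that span. For a next step of this class computed alike: add the class's median to the barrier at B3LYP/def2-SVP and allow for 1.8 kcal/mol: in eight of ten or more of these steps the sum lay that near the barrier at B3LYP-D3(BJ)/def2-SVP. On this step itself 48.6 kcal/mol with the median added gives 41.7 kcal/mol, 1.8 kcal/mol from the 43.5 kcal/mol at B3LYP-D3(BJ)/def2-SVP: within that allowance; the allowance is the longer of the span's two sides, so a step beyond the span's nearer end can still lie within the allowance; without the median added the miss is 5.1 kcal/mol; this step is itself among the 52 steps counted.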